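`C/[N:9]=[C:8](\CC#N)[O:4][c:6]1ccccc1>>C[N:9]([C:8](CC#N)=[O:4])[c:6]1ccccc1`

`C/[N:9]=[C:8](\c1cc(F)cc(F)c1)[O:4][c:6]1ccccc1>>C[N:9]([C:8](c1cc(F)cc(F)c1)=[O:4])[c:6]1ccccc1`

Taken from left to right as drawn, the one reaction is a Chapman rearrangement and so is the other.

The same atoms carry the change in both reactions: O4, C8 and N9, with a methyl group on N9 and an unsubstituted phenyl ring joined through C6. On the left-hand side of the cyanomethyl member and of the 3,5-difluorophenyl member stands an aryl imidate, whose phenyl ring is bonded through C6 to O4 and whose C8 and N9 share a double bond. On the right-hand side of each stands a tertiary amide, with C8 as its carbonyl carbon and with N9 bearing both the methyl group and the phenyl ring. The right-hand side has a new bond, C6-N9, that is absent on the left-hand side. The bond C6-O4 is lost. O4-C8 rises to a double bond, and C8-N9 drops to a single bond. The one group that is changed is the substituent on C8. In the cyanomethyl member, this group is bonded to C8 through its methylene carbon, which carries the cyano group. In the 3,5-difluorophenyl member, it is bonded to C8 through a ring carbon, with the two fluorine atoms at the meta positions of that ring. On each side of both reactions, the group stands directly on C8, an atom whose bonds to O4 and N9 change, and two bonds from C6.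

Either member's reaction energy is a difference between the reactant and the product, each at its lowest located minimum: right-hand side less left-hand side; what is compared throughout is the electronic reaction energy in the gas phase; reactants and products keep the structures optimised at B3LYP-D3(BJ)/def2-SVP, at whichever level their energy is computed; a difference of 1.0 kcal/mol or less is too close to call; above that, the lower reaction energy is the more negative or less positive one.

Taken at B3LYP/def2-SVP, the reaction energy is -20.3 kcal/mol in the cyanomethyl member's case and -19.0 kcal/mol in the 3,5-difluorophenyl member's; the difference comes to 1.3 kcal/mol, and the lower value belongs to the cyanomethyl member.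

The reaction energies at B3LYP-D3(BJ)/def2-SVP are -23.1 kcal/mol (the cyanomethyl member) and -22.4 kcal/mol (the 3,5-difluorophenyl member); with a difference of 0.7 kcal/mol no lower member is named.

On paper, the 3,5-difluorophenyl member's reaction forwards and the cyanomethyl member's backwards add up to an exchange, whose energy is the 3,5-difluorophenyl member's reaction energy less the cyanomethyl member's.

The cyanomethyl member's reaction energy shifts by -2.8 kcal/mol between B3LYP/def2-SVP and B3LYP-D3(BJ)/def2-SVP; the 3,5-difluorophenyl member's shifts by -3.4 kcal/mol; the difference between the two changes by 0.6 kcal/mol, from +1.3 kcal/mol to +0.7 kcal/mol.

The count for this class covers 178 pairs built from 132 reactions: a reaction energy shifts by 2.3 kcal/mol in the median, a difference by 0.4 kcal/mol (sizes only); eight in ten differences change by 1.4 kcal/mol at most; a lower member is named at B3LYP/def2-SVP in 90 pairs; at B3LYP-D3(BJ)/def2-SVP that member stays lower in 56, gives way in none, and the call is too close in 34; that count includes this pair.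

On a further pair from this class, the difference at B3LYP/def2-SVP serves as the estimate at B3LYP-D3(BJ)/def2-SVP, to within 1.4 kcal/mol eight times out of ten; the ranking is kept in 56 of 90 ranked pairs; single reaction energies are shifted at least twice as much, 2.3 kcal/mol against 0.4 kcal/mol in the median; the accuracy of either level is not what these counts test.

In this pair the difference changes by 0.6 kcal/mol, within the rule's 1.4 kcal/mol; at B3LYP/def2-SVP the lower reaction energy belongs to the cyanomethyl member; at B3LYP-D3(BJ)/def2-SVP the call is too close.

How often such an estimate holds was counted on some computed cases of the class; for further cases it may hold less often.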